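In `C[C:7](=O)[CH:2](C)C.N[N:1]=[CH2:9]>>C[C:7](=O)[N:1](N)[CH2:9][CH:2](C)C`, the ketone on the left has its carbonyl carbon C7 flanked by a methyl group and by C2, the branching carbon of an isopropyl group, which carries two methyl groups and one hydrogen, while the hydrazone on the right has a bare methylene end, C9, double-bonded to N1, and N1 carries an amino group. The bonds that change in this step: a carbon-carbon bond forms, a carbon-nitrogen bond forms, a carbon-carbon bond breaks and a carbon-nitrogen double bond becomes a single bond; the members of its class, steps that start from two molecules, drawn from a public data set and recomputed here, share this pattern. The class takes in which changing bonds share an atom and leaves out all else in a structure; in size the members go up to 10 non-hydrogen atoms.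

The ketone is cut at C2-C7: that bond breaks, and the acetyl group parts from the isopropyl carbon. C7 finds its new partner at the nitrogen end of the hydrazone, where the C7-N1 bond forms. C2 goes to the carbon end, where the new C2-C9 bond forms. C9-N1 drops to a single bond. At the saddle point, C2, C7, N1 and C9 form a ring of four atoms. The product, `C[C:7](=O)[N:1](N)[CH2:9][CH:2](C)C`, is an amide on a hydrazine nitrogen: C7 now bears N1 as well as its oxygen and methyl group, N1 bears the acetyl group, the amino group and C9, and C9 is a methylene carbon linking N1 to C2, which gives an isobutyl group on nitrogen.

Geometries from B3LYP-D3(BJ)/def2-SVP; on them electronic energies in the gas phase, barriers from the separated molecules. This step's barrier reads 69.0 kcal/mol at B3LYP-D3(BJ)/def2-SVP and 73.0 kcal/mol at ωB97M-V/def2-TZVP, a move by +4.0 kcal/mol. For that change the class's median is +5.5 kcal/mol over 44 steps computed alike; eight of ten lie between +3.4 kcal/mol and +7.5 kcal/mol; this step lies inside that span. What carries over to a next step computed alike is the barrier at B3LYP-D3(BJ)/def2-SVP plus the class's median, with an allowance of 2.1 kcal/mol, as an estimate of the barrier at ωB97M-V/def2-TZVP: of the steps counted, eight of ten or more bear that out. Taken as it is, this step's barrier at B3LYP-D3(BJ)/def2-SVP misses the one at ωB97M-V/def2-TZVP by 4.0 kcal/mol; the sum with the median, 74.5 kcal/mol, is 1.5 kcal/mol off, within the allowance. This step is one of the 44 steps counted.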